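Trust nothing yet; read the drawing first: `C/[CH:9]=[CH:2]/[CH2:5][O:4]/[CH:6]=[CH:3]\c1cccc(F)c1>>C[C@@H:9]([CH:2]=[CH2:5])[C@H:3](c1cccc(F)c1)[CH:6]=[O:4]`. C9 carries a methyl group and is double-bonded to C2. C2 is joined to the methylene carbon C5, and C5 is bound to O4. On the far side of O4 stands C6, double-bonded to C3, and C3 carries a phenyl ring with a fluorine at a meta position. The drawn change is plain: C3-C9 forms and O4-C5 breaks. C6-O4 rises to a double bond, and C5-C2 rises to a double bond. C3-C6 drops to a single bond, and C2-C9 drops to a single bond.

As drawn, from left to right, this step is a Claisen-type [3,3]-sigmatropic rearrangement of an allyl vinyl or allyl aryl ether, sulfide or amine.

The forecaster reasoned that the aryl group on C3 would stabilise the character developing there, and that the barrier would sit below that of the parent ether. The methyl group on C9 should add some stabilisation, and the meta fluorine should have a small effect. The forecaster argued that O4-C5 should lengthen before C3-C9 closes because O4 would readily take up carbonyl character. The transition state was expected to be central. The forecaster expected a single stage with no intermediate because the aryl group would be too weak to force a stepwise dissociative mechanism.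

Such claims need numbers. Energies are given in electronic energy at B3LYP-D3(BJ)/def2-SVP in the gas phase and a barrier is counted from the minimum at the reactant end of the path, unless something else is named. For the bonds, by bond order is meant the Wiberg bond order in the IAO basis.

Where do C3-C9 and O4-C5 stand near the opening of the stretch? At 1% of the stretch of the path in which the bonds change, the electronic energy at B3LYP-D3(BJ)/def2-SVP in the gas phase is 10.5 kcal/mol above the minimum at the reactant end of the path, with C3-C9 at 2.81 Å (bond order 0.03), O4-C5 at 1.51 Å (0.85).

Where does the transition state lie? The transition state is reached at 40% of the stretch of the path in which the bonds change. The blind forecast that the transition state would be central holds: judged by how far the bond changes have come at the transition state, 45% on average (under 40% early, over 60% late), the transition state is central; the per cent of the stretch says where it lies on the way, which is another measure.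

How high is the climb to it? Computed, the climb comes to a barrier of 30.2 kcal/mol at ωB97M-V/def2-TZVP//B3LYP-D3(BJ)/def2-SVP in the gas phase, in electronic energy, above the minimum at the reactant end of the path. The path's own profile has a barrier of 23.6 kcal/mol at B3LYP-D3(BJ)/def2-SVP in the gas phase, in electronic energy, above the minimum at the reactant end of the path. The blind forecast of 27.0 kcal/mol for the barrier in electronic energy above the minimum at the reactant end of the path at B3LYP-D3(BJ)/def2-SVP in the gas phase lies 3.4 kcal/mol over the calculated value.

Do C3-C9 and O4-C5 change together or one after the other? The blind forecast that O4-C5 would change before C3-C9 along the path holds: along the path C3-C9 lags behind O4-C5. Bond by bond, O4-C5 is half changed at 30% of the stretch of the path in which the bonds change, and C3-C9 is half changed at 62% of that stretch.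

How many stages does the path have? The blind forecast that the path would run in one stage holds: the path runs in one stage. In the calculation the reacting atoms form a ring of six atoms at the transition state, a chair.

How close has C3 come to C9 past that saddle, and what remains between O4 and C5? At 74% of the stretch of the path in which the bonds change, the electronic energy at B3LYP-D3(BJ)/def2-SVP in the gas phase is 14.5 kcal/mol above the minimum at the reactant end of the path, with C3-C9 at 2.07 Å (bond order 0.60), O4-C5 at 2.42 Å (0.08).

From the point at 74% of that stretch the energy has 23.6 kcal/mol yet to fall to the minimum at the product end of the path. The step has a reaction energy of -9.1 kcal/mol at B3LYP-D3(BJ)/def2-SVP in the gas phase, in electronic energy, between the minima at the two ends of the path.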